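Bonds to make and break in `CCC[C:6]#[N+:7][N-:9]C.C/[CH:4]=[N:5]/C>>CCC[C:6]1=[N:7][N:9](C)[C@H:4](C)[N:5]1C`: C6-N5 and N9-C4 have to form. Nothing is cut outright on the drawing. N5-C4 drops to a single bond, and C6-N7, drawn triple on the left, is drawn double on the right.

Now the atoms, so I can rebuild this later. In `CCC[C:6]#[N+:7][N-:9]C`, C6 carries the propyl chain and is joined to N7, which has the formal plus charge. N9 has the formal minus charge and a methyl group. In `C/[CH:4]=[N:5]/C`, C4 carries a methyl group and a hydrogen, N5 carries a methyl group, and the two are joined by the double bond. N5 goes onto C6 and C4 goes onto N9, and both ends of the left partner are then tied to the right partner. The drawn product `CCC[C:6]1=[N:7][N:9](C)[C@H:4](C)[N:5]1C` has a five-membered ring running C6, N7, N9, C4, N5, with the formal charges gone and C4 drawn as a stereocentre.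

The step drawn here, read from left to right, is a 1,3-dipolar cycloaddition of a nitrile imine to an imine.

One saddle point, several correct numbers, so I want these questions kept apart. How high is the barrier in the reference setting? How far does it move when the energies change and the geometries stay put? How far does it move when a continuum solvent comes in? And where does the step land?

Energies are given in electronic energy at ωB97M-V/def2-TZVP//B3LYP-D3(BJ)/def2-SVP in the gas phase and a barrier is counted from the complex of the two partners, unless something else is named. In the calculation, the climb to the saddle point comes out as a 9.9 kcal/mol barrier above the complex of the two partners, in electronic energy at ωB97M-V/def2-TZVP//B3LYP-D3(BJ)/def2-SVP in the gas phase.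

On to the same geometries under other methods. With the saddle point and the minima on both sides kept as optimised at B3LYP-D3(BJ)/def2-SVP, the barrier in electronic energy above the complex of the two partners in the gas phase comes to 8.4 kcal/mol at B3LYP-D3(BJ)/def2-SVP, 10.1 kcal/mol at M06-2X/6-311+G(d,p), 11.4 kcal/mol at ωB97X-D/def2-TZVP and 9.9 kcal/mol at ωB97M-V/def2-TZVP.

Now the shifts, each taken against the method that made the geometries. From B3LYP-D3(BJ)/def2-SVP to M06-2X/6-311+G(d,p)//B3LYP-D3(BJ)/def2-SVP the barrier, counted from the complex of the two partners, rises by 1.7 kcal/mol; both barriers are in electronic energy in the gas phase. The second shift to write down: from B3LYP-D3(BJ)/def2-SVP to ωB97X-D/def2-TZVP//B3LYP-D3(BJ)/def2-SVP the barrier, counted from the complex of the two partners, rises by 3.0 kcal/mol; both barriers are in electronic energy in the gas phase.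

Solvents come at the end, with two solvents and two continuum models for each. Starting with one solvent, going from the gas phase to a conductor-like polarizable continuum model of acetonitrile at B3LYP-D3(BJ)/def2-SVP, in electronic energy, raises the barrier, counted from the complex of the two partners, by 1.2 kcal/mol. Its partner model gives the same kind of entry: going from the gas phase to the SMD (solvation model based on density) continuum model of acetonitrile at B3LYP-D3(BJ)/def2-SVP, in electronic energy, raises the barrier, counted from the complex of the two partners, by 1.3 kcal/mol. Now the other solvent: going from the gas phase to a conductor-like polarizable continuum model of toluene at B3LYP-D3(BJ)/def2-SVP, in electronic energy, moves the barrier, counted from the complex of the two partners, by 0.6 kcal/mol: the two values count as about the same. Its second model completes the set: going from the gas phase to the SMD (solvation model based on density) continuum model of toluene at B3LYP-D3(BJ)/def2-SVP, in electronic energy, moves the barrier, counted from the complex of the two partners, by 0.7 kcal/mol: the two values count as about the same.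

Now the far end of the path. The step has a reaction energy of -54.6 kcal/mol between the minima at the two ends of the path, in electronic energy at B3LYP-D3(BJ)/def2-SVP in the gas phase. The step has a reaction energy of -61.5 kcal/mol between the minima at the two ends of the path, in electronic energy at ωB97M-V/def2-TZVP//B3LYP-D3(BJ)/def2-SVP in the gas phase.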